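Bonds to make and break, in `Cc1ccc(C[C:1]#[CH:5])cc1.C[B:2](Cl)[Cl:3]>>Cc1ccc(C/[C:1](=[CH:5]/[Cl:3])[B:2](C)Cl)cc1`: C1-B2 forms, C5-Cl3 forms, B2-Cl3 breaks. As drawn, from left to right, this step is a haloboration of an alkyne, boron and the halogen adding to one side over four centres.

I read the left side. The alkyne carbon C1 carries the methylene that links it to the methyl-bearing ring. C5 is the terminal carbon and carries one hydrogen. B2 carries a methyl group and two chlorines, and Cl3 is one of those two. On the right, C1 holds B2, C5 holds Cl3 and its hydrogen, and B2 keeps its methyl group and the other chlorine. C1-C5 is drawn triple on the left and double on the right. The ring and the methylene stay as they are, so I leave them alone.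

Now the open questions. How high is the saddle point between these two ends? Does that height stay put when I change the kind of energy? Where does the step land relative to its start? I hold off on answers until I have numbers.

I need a convention. The setting, unless another is named: electronic energy, ωB97M-V/def2-TZVP//B3LYP-D3(BJ)/def2-SVP, the gas phase, with a barrier measured from the complex of the two partners.

On that footing the step carries a barrier of 24.5 kcal/mol in electronic energy above the complex of the two partners at ωB97M-V/def2-TZVP//B3LYP-D3(BJ)/def2-SVP in the gas phase. That is my starting number, the bare one. Now I walk through the kinds of energy, one term at a time.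

Zero-point energy is the vibrational energy a molecule keeps even in its lowest vibrational state. With it included, the step carries a barrier of 25.0 kcal/mol in electronic energy with zero-point energy above the complex of the two partners at ωB97M-V/def2-TZVP//B3LYP-D3(BJ)/def2-SVP in the gas phase. I check the shift too: going from electronic energy to electronic energy with zero-point energy at B3LYP-D3(BJ)/def2-SVP in the gas phase moves the barrier, counted from the complex of the two partners, by 0.5 kcal/mol: the two values count as about the same.

I take the next term. The step now shows a barrier of 23.8 kcal/mol in enthalpy above the complex of the two partners at ωB97M-V/def2-TZVP//B3LYP-D3(BJ)/def2-SVP in the gas phase. Going from electronic energy to enthalpy at B3LYP-D3(BJ)/def2-SVP in the gas phase moves the barrier, counted from the complex of the two partners, by 0.7 kcal/mol: the two values count as about the same.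

One term further on, I write down a barrier of 27.9 kcal/mol in free energy (harmonic, 1 atm) above the complex of the two partners at ωB97M-V/def2-TZVP//B3LYP-D3(BJ)/def2-SVP in the gas phase. Going from electronic energy to free energy (harmonic, 1 atm) at B3LYP-D3(BJ)/def2-SVP in the gas phase raises the barrier, counted from the complex of the two partners, by 3.4 kcal/mol.

I turn to the low modes. Their treatment gives a barrier of 26.8 kcal/mol in free energy (low modes after Grimme, 1 atm) above the complex of the two partners at ωB97M-V/def2-TZVP//B3LYP-D3(BJ)/def2-SVP in the gas phase. Going from electronic energy to free energy (low modes after Grimme, 1 atm) at B3LYP-D3(BJ)/def2-SVP in the gas phase raises the barrier, counted from the complex of the two partners, by 2.3 kcal/mol.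

Last comes the standard state, in both treatments. The harmonic value becomes a barrier of 27.9 kcal/mol in free energy (harmonic, 1 M) above the complex of the two partners at ωB97M-V/def2-TZVP//B3LYP-D3(BJ)/def2-SVP in the gas phase. The low-mode value becomes a barrier of 26.8 kcal/mol in free energy (low modes after Grimme, 1 M) above the complex of the two partners at ωB97M-V/def2-TZVP//B3LYP-D3(BJ)/def2-SVP in the gas phase.

That leaves where the step leads. The step has a reaction energy of -8.8 kcal/mol in electronic energy between the minima at the two ends of the path at ωB97M-V/def2-TZVP//B3LYP-D3(BJ)/def2-SVP in the gas phase. The step also has a reaction energy of -10.6 kcal/mol in electronic energy between the minima at the two ends of the path at B3LYP-D3(BJ)/def2-SVP in the gas phase.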